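`C[N:5]([CH3:8])[CH2:6][C:9]#[N:7]`

Six atoms make up the ring in which the bonds change at the saddle point: H8, C8, N5, C6, C9 and N7. What does the drawn reactant `C[N:5]([CH3:8])[CH2:6][C:9]#[N:7]` say about them? N5 carries a methyl group whose carbon is C8, and H8 is one of the hydrogens on C8. N5 also carries the methylene carbon C6, which is joined to the cyano carbon C9, and C9 is triply bonded to N7. So the chain from H8 to N7 is already there, and only the contact between its two ends is missing.

What has to happen for the molecule to fall into `[CH2:8]=[N:5]C` and `[CH2:6]=[C:9]=[NH:7]`? N7-H8 forms. C8-H8 breaks, and N5-C6 breaks. C8-N5 rises to a double bond, C6-C9 rises to a double bond, and C9-N7 drops to a double bond. One molecule becomes two, an imine and a ketenimine that now holds H8 on its nitrogen.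

A sceptic stops at this point. A barrier is a number tied to a method, so what has to be settled ahead of any energy? On that matter, the level is B3LYP-D3(BJ)/def2-SVP in the gas phase and the energies are given in electronic energy, unless something else is named; a barrier is counted from the minimum at the reactant end of the path. The saddle point and the minima on both sides of it were optimised there, and each other level enters as a single point on those geometries.

Two things remain open. How does the barrier respond when the level is changed on these geometries? And how high is it at each level?

The shift comes ahead of the heights. For this saddle point, in electronic energy in the gas phase, the change from B3LYP-D3(BJ)/def2-SVP to M06-2X/def2-TZVP//B3LYP-D3(BJ)/def2-SVP raises the barrier, counted from the minimum at the reactant end of the path, by 7.8 kcal/mol.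

Now the heights themselves, level by level, with the geometry's own level at the head of the list. In the calculation, on the geometries optimised at B3LYP-D3(BJ)/def2-SVP, the saddle point's and those of the minima on both sides, the barrier in electronic energy above the minimum at the reactant end of the path in the gas phase comes to 64.0 kcal/mol at B3LYP-D3(BJ)/def2-SVP, 65.1 kcal/mol at B3LYP/def2-SVP and 71.8 kcal/mol at M06-2X/def2-TZVP.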